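Question: how high is the barrier for the cycloaddition of `C=C/C=C/Cl` to `C=CC(=O)NC`, and what does that number depend on?

Read the structures as drawn. In the diene `Cl/[CH:5]=[CH:2]/[CH:4]=[CH2:7]` the chlorine sits on the terminal carbon C5, while the other terminus C7 is an unsubstituted methylene end. In `CNC(=O)[CH:3]=[CH2:6]` the methylamide carbonyl sits on C3, and C6 is a methylene end. C7-C3 forms and C5-C6 forms, which closes the ring of `CNC(=O)[C@H:3]1[CH2:7][CH:4]=[CH:2][C@H:5](Cl)[CH2:6]1`. C4-C2 rises to a double bond, while C5-C2, C4-C7 and C3-C6 drop to single bonds. C3 and C5 become the stereocentres of the product. At the transition state the reacting atoms form a ring of six atoms, exo, with the diene s-cis.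

The forecaster reasoned that the amide carbonyl activates the alkene only moderately and that the chlorine weakly deactivates the diene. It reasoned that the cost of reaching the s-cis form would be folded into a barrier counted from the separated molecules. For the reaction energy the forecaster argued that two pi bonds are traded for two sigma bonds, so a strongly exothermic step was expected, with the chlorine expected to reduce the gain slightly.

For the convention, energies are given in electronic energy at ωB97M-V/def2-TZVP//B3LYP-D3(BJ)/def2-SVP in the gas phase, unless something else is named, and a barrier is counted from the separated molecules. The saddle point then stands at a 17.3 kcal/mol barrier in electronic energy above the separated molecules at ωB97M-V/def2-TZVP//B3LYP-D3(BJ)/def2-SVP in the gas phase. The blind forecast of 19.0 kcal/mol for the barrier in electronic energy above the separated molecules at ωB97M-V/def2-TZVP//B3LYP-D3(BJ)/def2-SVP in the gas phase was 1.7 kcal/mol too high, which counts as a hit. The product side lies at a -49.4 kcal/mol reaction energy in electronic energy between the separate, relaxed molecules of the two sides at ωB97M-V/def2-TZVP//B3LYP-D3(BJ)/def2-SVP in the gas phase. On that quantity, the blind forecast of -37.0 kcal/mol for the reaction energy in electronic energy between the separate, relaxed molecules of the two sides at ωB97M-V/def2-TZVP//B3LYP-D3(BJ)/def2-SVP in the gas phase was 12.4 kcal/mol too high.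

Now the kind of energy. With the vibrational ground level included, going from electronic energy to electronic energy with zero-point energy at B3LYP-D3(BJ)/def2-SVP in the gas phase raises the barrier, counted from the separated molecules, by 2.0 kcal/mol. The enthalpy of activation is the enthalpy of the transition state minus that of the starting point, thermal energy included. For it the calculation gives an 18.3 kcal/mol barrier in enthalpy above the separated molecules at ωB97M-V/def2-TZVP//B3LYP-D3(BJ)/def2-SVP in the gas phase. The harmonic free energy yields a 32.5 kcal/mol barrier in free energy (harmonic, 1 atm) above the separated molecules at ωB97M-V/def2-TZVP//B3LYP-D3(BJ)/def2-SVP in the gas phase. Treating the low modes after Grimme leads to a 33.1 kcal/mol barrier in free energy (low modes after Grimme, 1 atm) above the separated molecules at ωB97M-V/def2-TZVP//B3LYP-D3(BJ)/def2-SVP in the gas phase. Changing the standard state leaves a 31.2 kcal/mol barrier in free energy (low modes after Grimme, 1 M) above the separated molecules at ωB97M-V/def2-TZVP//B3LYP-D3(BJ)/def2-SVP in the gas phase.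

Finally the starting point of the count. The two partners form a complex, and from it the same saddle point shows a 20.1 kcal/mol barrier in electronic energy above the complex of the two partners at ωB97M-V/def2-TZVP//B3LYP-D3(BJ)/def2-SVP in the gas phase.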